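`[Pd:1]([Br:6])([CH2:5][CH2:4]c1ccccc1-c1c(CCO)c(=O)n(C)c2c1cc(cc2)Cl)<-[P:2](C(C)(C)C)(C(C)(C)C)C(C)(C)C`

The organic partner is an alkyl group held on Pd1 through C5, a methylene carbon bonded to C4. C4 carries H4 and a benzene ring, and the neighbouring position of that ring bears a quinolinone with a chlorine, a methyl on its ring nitrogen and a hydroxyethyl arm. Here is the step, with the alkyl complex on the left and the alkene hydride complex on the right:

`[Pd:1]([Br:6])([CH2:5][CH2:4]c1ccccc1-c1c(CCO)c(=O)n(C)c2c1cc(cc2)Cl)<-[P:2](C(C)(C)C)(C(C)(C)C)C(C)(C)C>>[PdH:1]<-1([Br:6])(<-[P:2](C(C)(C)C)(C(C)(C)C)C(C)(C)C)<-[CH2:5]=[CH:4]1c1c(-c2c(CCO)c(n(C)c3ccc(Cl)cc23)=O)cccc1`

Arrows in the drawing mark ligand atoms that lend electrons to the metal, and arrows from neighbouring carbons stand for one side-on hold. In kind, the step is a beta-hydride elimination at palladium. At the start Pd1 holds tri-tert-butylphosphine and bromide. Both geometries and energies were obtained with a neural network potential named OrbMol v2. Keep your eye on H4, the atom that travels. The drawing leaves it out, but at the start H4 and C4 are already held by Pd1, an agostic contact. As drawn, Pd1-H4 forms, and C4-H4 breaks; C4 joins Pd1 as part of the bound alkene. On Pd1, C5 lies opposite P2 at the start and the former H4 opposite Br6 at the end; rearranged forms were not computed.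

The forecaster worked blind, with the structures, the kind of step and a remark on the starting form, and no number. The forecaster reasoned that the metal, short of electrons and with its open site filled by the contact from C4-H4, had already paid most of the cost of bringing that bond in, leaving only the final transfer of the hydrogen. The layout looked helpful too: with C5 opposite P2, the incoming hydrogen would settle opposite the bromide, a weak partner across the metal, and stay clear of the strong phosphine, while the forming alkene took the site opposite P2. The bulky phosphine seemed likely to crowd the alkyl and push the reacting atoms into one plane, though it might also resist a small turn of the large aryl group. The aryl on C4 made that carbon benzylic and secondary, which the forecaster took to weaken C4-H4 and to let conjugation grow in the styrene-like alkene, cutting the barrier further. The hydroxyl and the quinolinone carbonyl were judged too far away to matter much, unless weak contacts stabilised the start and added a little to the climb. The forecaster therefore settled on a small barrier and a saddle point fairly late in metal-hydrogen bonding, with Pd1-H4 almost a hydride bond and C4-H4 substantially broken on a flat surface.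

Now for the calculation, beginning with the travelling hydrogen. C4-H4 moves from 1.17 Å at the start to 1.64 Å at the saddle point, while Pd1-H4 runs from 1.55 Å in the transition state to 1.51 Å at the end. Set against those figures, the forecast of 1.48 Å for C4-H4 at the saddle point ended up 0.16 Å too short, and the forecast of 1.62 Å for Pd1-H4 at the saddle point came out 0.07 Å too long. The rest of the framework moves along with it. At the start Pd1-C4 is 2.37 Å, at the transition state 2.29 Å. Pd1-C5 stands at 2.13 Å at the saddle point, against 2.00 Å at the start and 2.37 Å at the end. C5-C4 is 1.49 Å at the start, 1.40 Å at the transition state and 1.35 Å at the end. At the transition state Pd1-P2 comes to 2.38 Å; it is 2.46 Å at the start and 2.30 Å at the end, and Pd1-Br6 goes from 2.46 Å at the start to 2.53 Å at the transition state and to 2.58 Å at the end.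

The energies need a word of provenance. OrbMol v2 was fitted to ωB97M-V/def2-TZVPD; a small network trained at this level on like steps corrected its electronic energies. Keep that step in mind when you read the figures below. Barriers count from the starting minimum, as gas-phase electronic energy, except where stated. The step asks for a climb of 3.3 kcal/mol in electronic energy to the saddle point. A single initial conformer stands behind the barrier. The guess for the barrier in electronic energy, 5.0 kcal/mol, came out 1.7 kcal/mol too high. The thermal side gives 3.4 kcal/mol as the free energy of activation at 298 K and one atmosphere (Grimme's treatment of low modes). The correction enters the electronic energy only, and the thermal terms are the potential's own. The end minus the start comes to -0.5 kcal/mol in electronic energy, and the two count as level. In free energy at 298 K, the end minus the start is -0.4 kcal/mol. A caution for your notes: zero-point energy is not part of the electronic energies, while a hydrogen moves in this step.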